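Let us begin with what the forecaster had in front of it: the structures, the bonds that change, the level, the medium and the question asked. It had no number of the calculation, so no energy, no length and no charge. Here is the reaction on the board: `C[N:3]=[N+:2]=[N-:1].c1ccc(C[C:6]#[CH:9])nc1>>C[n:3]1[n:2][n:1][cH:9][c:6]1Cc1ccccn1`. As drawn, from left to right, this step is a 1,3-dipolar cycloaddition of an azide to an alkyne. Partner A is `C[N:3]=[N+:2]=[N-:1]`, which bears N1, N2 and N3, and partner B is `[CH:9]#[C:6]Cc1ccccn1`, which bears C6 and C9.

Let us read the drawing slowly. N3 carries a methyl group and C9 carries a hydrogen. C6 carries a methylene group, and that methylene joins the pyridine ring at the carbon next to the ring nitrogen. Two bonds form, N3-C6 and N1-C9, and they close a five-membered ring holding N3, N2, N1, C9 and C6.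

The forecaster reasoned that neither partner carried activation. It reasoned that the saturated carbon kept the pyridine ring out of conjugation with the triple bond. It expected a large frontier orbital gap, and it expected a barrier in keeping with that gap.

The forecaster pictured the methyl group and the pyridylmethyl group side by side at the N3-C6 end. It reasoned that this pairing would lengthen N3-C6 at the transition state. The forecaster mistook N1 for the more nucleophilic end, which in an azide is the substituted nitrogen, here N3; it judged C9 the slightly more electrophilic end, and it concluded that N1-C9 should be the more advanced bond. It guessed a shorter length for N1-C9 than for N3-C6. Because the ring closure should be strongly exothermic, the forecaster expected an early transition state with both forming bonds still long.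

Now we go to the calculation, and we start with the shape of the path. How many stages do we find between the partners and the ring? The path runs in one stage, and its saddle point shows a single imaginary frequency of 439i cm-1.

We put the ruler on that saddle point. Take the contact at the methyl end of the azide: the optimised structure has N3-C6 measuring 2.21 Å at the transition state. The forecast of 2.30 Å for N3-C6 is 0.09 Å longer than the calculated value and counts as a hit. At the opposite end of the azide we find N1-C9 measuring 2.15 Å. The forecast of 2.15 Å for N1-C9 is exactly the calculated value and counts as a hit. For scale, we can set beside these N3-C6 measuring 1.36 Å at the product end of the path and N1-C9 measuring 1.36 Å.

Now we put the ruler down and count electrons between the atoms. Bond orders are Wiberg bond orders in the IAO basis and charges are IAO charges, at B3LYP-D3(BJ)/def2-SVP. What do the two new contacts carry at the saddle point? We read an N3-C6 bond order of 0.26 at the transition state and an N1-C9 bond order of 0.32. Along the azide chain stand an N3-N2 bond order of 1.47 and an N2-N1 bond order of 2.09. The triple bond of partner B shows a C6-C9 bond order of 2.53.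

How does the motion over the saddle divide between the two contacts? Of the stretching of the two forming bonds in the imaginary mode, N3-C6 makes up 38%; of the stretching of the two forming bonds in the imaginary mode, N1-C9 makes up 62%. And how far has each new bond come? N3-C6 stands at 21% of its change in bond order at the transition state, and N1-C9 stands at 23% of its change in bond order. At the transition state, N1-C9 and N3-C6 are about equally far along, with a synchronicity of 0.94 at the transition state. On average the two forming bonds stand at 22% of their change in bond order at the transition state. That brings us to the place of the saddle point on the path: the blind forecast that the transition state would be early holds: the transition state is early.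

Energies come next, so we fix our terms on the board. The setting, unless another is named: electronic energy, ωB97M-V/def2-TZVP//B3LYP-D3(BJ)/def2-SVP, the gas phase, with a barrier measured from the complex of the two partners. What does it take to bring the two partners into the saddle-point shape, and what do they give back to each other there? The 18.6 kcal/mol of electronic energy to distort partner A, the 9.0 kcal/mol of electronic energy to distort partner B and the electronic interaction energy of -15.4 kcal/mol between them add up to the barrier of 12.2 kcal/mol in electronic energy above the separated molecules at B3LYP-D3(BJ)/def2-SVP in the gas phase. Seen from the complex of the two partners, the same saddle point has a barrier that comes to 18.7 kcal/mol in electronic energy above the complex of the two partners at B3LYP-D3(BJ)/def2-SVP in the gas phase. One caution: in a basis of this size each partner borrows the other's basis functions once the two are close, which lowers the complex and the transition state by a few kcal/mol against the separated molecules (basis-set superposition).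

What does a continuum medium do to the barrier from the separated molecules? For the polar case we have this: the barrier, counted from the separated molecules, rises by 1.2 kcal/mol on the way from the gas phase into the SMD (solvation model based on density) continuum model of acetonitrile, at B3LYP-D3(BJ)/def2-SVP, in electronic energy. For the nonpolar case, the barrier, counted from the separated molecules, moves by 0.1 kcal/mol on the way from the gas phase into the SMD (solvation model based on density) continuum model of toluene, at B3LYP-D3(BJ)/def2-SVP, in electronic energy: the two values count as about the same. The step as a whole comes with a -71.5 kcal/mol reaction energy in electronic energy between the minima at the two ends of the path at ωB97M-V/def2-TZVP//B3LYP-D3(BJ)/def2-SVP in the gas phase.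

We end at the height of the climb from the complex, where the calculation has a barrier that comes to 23.3 kcal/mol in electronic energy above the complex of the two partners at ωB97M-V/def2-TZVP//B3LYP-D3(BJ)/def2-SVP in the gas phase. The blind forecast of 26.0 kcal/mol for the barrier in electronic energy above the complex of the two partners at ωB97M-V/def2-TZVP//B3LYP-D3(BJ)/def2-SVP in the gas phase lies 2.7 kcal/mol over the calculated value.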